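The case pairs the propyl member, `CCC/[N:6]=[C:3](\C)[CH:8]=[C:9](C)[CH3:2]>>CCC[NH:6]/[C:3](C)=[CH:8]\[C:9](C)=[CH2:2]`, with the methoxymethyl member, `COC/[N:6]=[C:3](\C)[CH:8]=[C:9](C)[CH3:2]>>COC[NH:6]/[C:3](C)=[CH:8]\[C:9](C)=[CH2:2]`. Read from left to right, both reactions drawn here are of one class: each is a [1,5] sigmatropic shift of hydrogen from a methyl group, cis to the imine carbon and facing the lone pair of nitrogen, to the nitrogen of a 1-azadiene, giving a dienamine.

Both reactions share one chain of atoms from N6 to C2. In each reactant N6 is double-bonded to C3, C3 carries a methyl group and is joined to C8, and C8 is double-bonded to C9. C9 carries two methyl groups, and one of them, C2, holds the hydrogen H2. In the propyl member and the methoxymethyl member alike, H2-C2 breaks and H2-N6 forms. The chain between these two ends is redrawn in the same step: C2-C9 rises to a double bond, C9-C8 drops to a single bond, C8-C3 rises to a double bond and C3-N6 drops to a single bond. The one group that is changed stands on N6, an atom that gains a bond. In the propyl member N6 carries a chain of three carbons; in the methoxymethyl member it carries a methylene group linked through oxygen to a methyl group. The position where carbon is replaced by oxygen lies two bonds from N6. In each product N6 is bonded to the former H2, to C3 and to its propyl or methoxymethyl group, and C2 is a methylene end.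

Both members' barriers are counted from the reactant at its lowest located minimum; no lower barrier is named where the two lie within 1.0 kcal/mol; all barriers here are electronic energies from one level, B3LYP-D3(BJ)/def2-SVP; the energies in both media rest on the geometries optimised in the gas phase. In the gas phase the barrier is 23.6 kcal/mol for the propyl member and 22.1 kcal/mol for the methoxymethyl member: the two lie 1.5 kcal/mol apart, and the methoxymethyl member has the lower barrier. In a conductor-like polarizable continuum model of toluene the calculation gives 23.7 kcal/mol for the propyl member and 22.9 kcal/mol for the methoxymethyl member; at 0.8 kcal/mol apart the two are too close to call. With the change of medium the propyl member's barrier moves by +0.1 kcal/mol and the methoxymethyl member's by +0.8 kcal/mol; taken as the methoxymethyl member's barrier less the propyl member's, the gap is -1.5 kcal/mol in the gas phase and -0.8 kcal/mol in the conductor-like model of toluene, a move of 0.7 kcal/mol. Taking the counted pairs of the class together, 188 pairs of 146 reactions, the sizes of the moves have these medians: 0.2 kcal/mol for a barrier, 0.2 kcal/mol for a gap; for eight of ten gaps the move is 0.5 kcal/mol or less; of the 106 pairs with a called gap in the gas phase the order is the same in the conductor-like model of toluene for 100, the other way round for none and too close to call for 6; this pair is one of those counted. With a further pair of the class in view, take the gap in the gas phase as the estimate of the gap in the conductor-like model of toluene, usually to within 0.5 kcal/mol; a barrier by itself moves by 0.2 kcal/mol in the median, no further than a gap (0.2 kcal/mol); these numbers are on the change of medium alone, not on how true the continuum model is. For this pair the gap's move is 0.7 kcal/mol: beyond the 0.5 kcal/mol that covers eight cases of ten; the pair's order, called in the gas phase, comes too close to call in the conductor-like model of toluene.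

How often such an estimate holds was counted on some computed cases of the class; for further cases it may hold less often.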